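`CC1(C)C=N[N@+:8]2(C)[CH-:9][C@H:7]12`

The bonds at stake are N8-C7 and C9-C7, in `CC1(C)C=N[N@+:8]2(C)[CH-:9][C@H:7]12>>CC1(C)C=N[N:8](C)[CH:9]=[CH:7]1`. In this step a carbon-nitrogen bond breaks and a carbon-carbon single bond becomes a double bond; the steps of its class, steps that start from one molecule, taken from a public data set and computed anew, all share this pattern of bonds between the same elements. Membership goes by the changing bonds and by which of them share an atom, not by what else the molecule bears; the largest member has 10 non-hydrogen atoms.

Notes to self on the reactant: it is one overall neutral bicycle with two formal charges, plus on N8 and minus on C9. N8, C9 and C7 make up a three-membered ring. A five-membered ring runs through N8, C7, the carbon bearing the two methyl groups, and a carbon and a nitrogen joined by a double bond, with that nitrogen bonded to N8. The two rings share N8-C7. N8 has four bonds, to C7, C9, that ring nitrogen and a methyl group. C9 bears one hydrogen and has only N8 and C7 as heavy neighbours. C7 bears one hydrogen and is also bonded to the dimethyl carbon. N8 and C7 are both drawn as stereocentres.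

N8-C7 breaks, and C9-C7 rises to a double bond. The product has one six-membered ring containing both nitrogens and no stereocentre. N8 is now uncharged with three bonds, and C9 is uncharged too, with C9 and C7 each bearing one hydrogen and the new double bond.

Both barriers are electronic energies in the gas phase, counted from the minimum at the reactant end of the path, on geometries from B3LYP-D3(BJ)/def2-SVP. 14.1 kcal/mol at B3LYP/def2-SVP, 14.4 kcal/mol at B3LYP-D3(BJ)/def2-SVP: this step's barrier moves by +0.3 kcal/mol between the two. The 87 steps of its class computed alike show +0.2 kcal/mol in the median for that change, eight of ten between -0.1 kcal/mol and +0.5 kcal/mol: this step lies inside that span. A small median move, +0.2 kcal/mol: the allowance is what to mind; take the barrier at B3LYP/def2-SVP of a next step computed alike and add the median of its class; the barrier at B3LYP-D3(BJ)/def2-SVP should lie within 0.3 kcal/mol of that: the sum lay that near in eight of ten or more of the steps counted. This step's own barriers, 14.1 kcal/mol at B3LYP/def2-SVP and 14.4 kcal/mol at B3LYP-D3(BJ)/def2-SVP, differ by 0.3 kcal/mol; the sum with the median, 14.3 kcal/mol, is 0.1 kcal/mol off, within the allowance. This step is itself among the 87 steps counted.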